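In the reaction as drawn, `C[O:3][C:1][CH2:6]c1ccc(F)cc1>>C[O:3]/[CH:1]=[CH:6]/c1ccc(F)cc1`, the groups at the reacting atoms can be read off directly: a methoxy group sits on C1, attached through O3, and a para-fluorophenyl group sits on the neighbouring carbon C6. The reactant, `C[O:3][C:1][CH2:6]c1ccc(F)cc1`, gives C1 two bonds and no hydrogen: one bond runs to O3, the other to C6. C6 is a benzylic methylene carbon. It is bonded to C1, to the aryl ring and to two hydrogens, and H6 is the one of these that moves. The product, `C[O:3]/[CH:1]=[CH:6]/c1ccc(F)cc1`, is an enol ether: the methoxy group and the para-fluorophenyl group stand at the two ends of a carbon-carbon double bond, drawn on opposite sides of it.

As drawn, from left to right, this step is a 1,2-shift of hydrogen in a singlet carbene.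

The account of the step starts at H6. In the reactant this hydrogen is bonded to C6, and in the product it is bonded to C1, the directly adjacent carbon. H6-C6 breaks. H6-C1 forms. The hydrogen therefore moves between two atoms that stay bonded to each other throughout. C6-C1 rises to a double bond: the drawing has a single line between these carbons in the reactant and a double line in the product. In the product, C1 carries the former H6, O3 and the double bond to C6, while C6 carries its remaining hydrogen, the aryl ring and that same double bond. That remaining hydrogen on C6 keeps its place.

O3 is drawn with a single line to C1 on both sides of the arrow, and on its other side it holds its methyl group in both structures. The aryl ring stays attached to C6 in both structures as well, and its fluorine stands para to the ring carbon bonded to C6. The fluorine, the methyl group and the ring carbons are all spectators in the drawn change. The atoms at which a bond forms or breaks are H6, C1 and C6, with the methoxy group directly on C1 and the aryl ring directly on C6.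

Energies are electronic, at B3LYP-D3(BJ)/def2-SVP in the gas phase, counted from the minimum at the reactant end of the path; how far a bond has come means the share made of its change in Wiberg bond order between the path's two ends. 18.1 kcal/mol up to the saddle point, -55.0 kcal/mol from end to end of the path. The saddle point in numbers: H6-C1 1.32 Å (bond order 0.45) and H6-C6 1.33 Å (bond order 0.45). The 74 steps of its class, computed alike, have a median of 48% for how far the two forming and breaking bonds have come at the saddle point, and eight of ten lie between 38% and 52%; here it is 49% on the mean: this step lies inside that span. These steps split at their median reaction energy, -53.6 kcal/mol: the more downhill half has its saddle points at a median of 44%, the other half at 51%: in this class the bonds have come less far at the saddle points of the more downhill steps; this step is of the more downhill half. Beside two other classes computed alike, from the most downhill on, each with its median reaction energy and the median of how far the bonds have come at its saddle points: this step's class, 74 steps: -53.6 kcal/mol, 48%; a retro-Diels-Alder loss of dinitrogen from a 3,6-dihydropyridazine to a diene, 327 steps: -31.5 kcal/mol, 39%; an uncatalysed transfer of two hydrogens from an alcohol to a carbonyl group, 40 steps: +5.8 kcal/mol, 51%. Within 10 points of the median of this step's class: there lie eight of ten or more of its steps, and so much a next step of the class has to allow for; less far the more downhill that next step is.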